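The methoxycarbonyloxy member: `CC[N:4]=[N+:8]=[N-:3].COC(=O)OC[C:5]#[CH:1]>>CC[n:4]1[n:8][n:3][cH:1][c:5]1COC(=O)OC`. The acetoxymethyl member: `CC[N:4]=[N+:8]=[N-:3].CC(=O)OCC[C:5]#[CH:1]>>CC[n:4]1[n:8][n:3][cH:1][c:5]1CCOC(C)=O`. The pair shown is made of two reactions of a single class: from left to right as drawn, a 1,3-dipolar cycloaddition of an azide to an alkyne each time.

The single change between the two structures: one methylene carbon carries a methoxycarbonyloxy group in the methoxycarbonyloxy member and an acetoxymethyl group in the acetoxymethyl member. That methylene carbon is bonded to C5, so on both sides of each reaction the group stands not on an atom whose bonds change but on a neighbour of one. On the left-hand side of each reaction stand two molecules. One is ethyl azide, a chain of three nitrogens with the ethyl group on N4, N8 in the centre and N3 at the open end. The other is a terminal alkyne, with C1 as its hydrogen-bearing end and C5 as the carbon that holds the methylene. On the right-hand side stands one molecule with a five-membered ring of three nitrogens and two carbons. The new bonds are N4-C5 and N3-C1, the same two in both members, and they close that ring. The triple bond between C5 and C1 is gone, and so is the double bond between N8 and N4; each pair stays linked as a ring bond.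

Neither the level nor the medium changes: each number is a reaction energy at B3LYP-D3(BJ)/def2-SVP in the gas phase; either member's reaction energy is a difference between the separate, relaxed molecules of the two sides: right-hand side less left-hand side; the same structures, optimised at B3LYP-D3(BJ)/def2-SVP, are used for both kinds of energy, and the harmonic frequencies come from that level; reaction energies are ranked with their signs, the more negative being the lower, and not ranked at 1.0 kcal/mol or less apart; in the zero-point-corrected energy each molecule's electronic energy is raised by the zero-point energy of its harmonic vibrations. The methoxycarbonyloxy member's reaction energy in electronic energy amounts to -79.4 kcal/mol, the acetoxymethyl member's to -77.3 kcal/mol; the difference comes to 2.1 kcal/mol, and the lower value belongs to the methoxycarbonyloxy member. In the zero-point-corrected energy the reaction energy of the methoxycarbonyloxy member is -74.0 kcal/mol and that of the acetoxymethyl member -71.9 kcal/mol, so that the methoxycarbonyloxy member lies 2.1 kcal/mol lower. The difference, the acetoxymethyl member's reaction energy less the methoxycarbonyloxy member's, is itself a reaction energy: that of a formal exchange, the acetoxymethyl member's reaction run forwards and the methoxycarbonyloxy member's run backwards. The shifts from electronic energy to the zero-point-corrected energy are +5.4 kcal/mol (the methoxycarbonyloxy member) and +5.4 kcal/mol (the acetoxymethyl member): the difference stays at +2.1 kcal/mol, the same to the tenth. Within the class (420 counted pairs from 327 reactions), signs aside, the median is 5.0 kcal/mol for a reaction energy's shift and 0.1 kcal/mol for a difference's change, and 0.3 kcal/mol bounds the change in eight pairs out of ten; for the 264 pairs that can be ranked in electronic energy, the ranking in the zero-point-corrected energy is the same in 255, reversed in none and too close to call in 9; this pair is part of that count. For a pair of the class that was not counted, take the difference in the zero-point-corrected energy to be its value in electronic energy: within 0.3 kcal/mol of that value eight times out of ten; the ranking is kept in 255 of 264 ranked pairs; the 0.1 kcal/mol of a difference compares with 5.0 kcal/mol for a reaction energy on its own: at least double; whether the harmonic treatment is right in itself, these counts do not say. In this pair the difference is the same to the tenth at both settings, within the rule's 0.3 kcal/mol; in electronic energy as in the zero-point-corrected energy, the lower reaction energy belongs to the methoxycarbonyloxy member.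

How often such an estimate holds was counted on some computed cases of the class; for further cases it may hold less often.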